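`C/[C:7](O)=[C:9](/C)[CH:6]=[CH2:2]`

Which bonds have to be made and broken among C7, C2, C6 and C9 in `C/[C:7](O)=[C:9](/C)[CH:6]=[CH2:2]>>C[C@@:7]1(O)[CH2:2][CH:6]=[C:9]1C`? In this step, as in every member of its class, a carbon-carbon bond forms, a carbon-carbon single bond becomes a double bond and two carbon-carbon double bonds become single bonds; the members are steps that start from one molecule, all from a public data set and recomputed here. The class takes in which changing bonds share an atom and leaves out all else in a structure; in size the members go up to 10 non-hydrogen atoms.

What stands at these four atoms in the reactant? It is an open-chain dienol with a chain of five carbons. C7 carries a hydroxyl group and a methyl group and is joined to C9 by a double bond. C9 carries the second methyl group and is joined to C6 by a single bond. C6 carries one hydrogen and is joined by a double bond to C2, the methylene end of the chain.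

Which changes does the drawing demand? The two ends of the diene, C7 and C2, meet: C7-C2 forms. C7-C9 drops to a single bond, C9-C6 rises to a double bond, and C6-C2 drops to a single bond. Of bonds broken outright the step has none. At the saddle point the reacting atoms form a ring of four atoms.

What is new in the product? It is a cyclobutenol, a four-membered carbon ring with its double bond between C9 and C6. C7 now bears four different substituents and is a stereocentre.

Counted from the minimum at the reactant end of the path: electronic energies, gas phase, geometries from B3LYP-D3(BJ)/def2-SVP throughout. This step's barrier reads 38.4 kcal/mol at B3LYP-D3(BJ)/def2-SVP and 38.8 kcal/mol at ωB97M-V/def2-TZVP, a move by +0.4 kcal/mol. Its class, 388 steps computed alike, has a median of +1.2 kcal/mol for that change, with eight of ten from -0.1 kcal/mol to +2.5 kcal/mol: this step lies inside that span. A median move of +1.2 kcal/mol is less than the scatter around it: the allowance counts for more than the median; what carries over to a next step computed alike is the barrier at B3LYP-D3(BJ)/def2-SVP plus the class's median, with an allowance of 1.3 kcal/mol, as an estimate of the barrier at ωB97M-V/def2-TZVP: the sum lay that near in eight of ten or more of the steps counted. Left as it stands, this step's 38.4 kcal/mol at B3LYP-D3(BJ)/def2-SVP lies 0.4 kcal/mol from its barrier at ωB97M-V/def2-TZVP; with the median added the sum reads 39.6 kcal/mol and misses by 0.8 kcal/mol: within the allowance; on this step the median added makes the miss larger, not smaller. This step is itself among the 388 steps counted.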